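Let us put the step on the board and read it slowly: `C[C:5]#[CH:9].CC(C)[S:4][OH:6]>>CC(C)[S@:4](/[CH:9]=[CH:5]/C)=[O:6]`. On the left, C5 carries a methyl group and is joined by a triple bond to C9, and C9 carries one hydrogen of its own. In the other molecule, S4 carries an isopropyl group and O6, and O6 carries H6. On the right, S4 is bonded to C9, and C5 carries the former H6 beside its methyl group. Two bonds form, C5-H6 and C9-S4, and one breaks, O6-H6. C5-C9 is drawn triple on the left and double on the right, and S4-O6 is drawn single on the left and double on the right. As drawn, from left to right, this step is a syn addition of a sulfenic acid to an alkyne over five centres, giving the vinyl sulfoxide.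

We have one set of structures for this step: the saddle point and the minima on both sides were optimised at B3LYP-D3(BJ)/def2-SVP, and every other level we discuss is a single point on those geometries. Unless the sentence names something else, read every energy as electronic energy at B3LYP-D3(BJ)/def2-SVP in the gas phase and every barrier as measured from the separated molecules. What is open? How far does the barrier at each of the other levels lie from the one at the geometry's own level? How high is the barrier at each level? And what does each level give for the reaction energy?

Let us take the shifts one level at a time, beginning with ωB97M-V/def2-TZVP. With B3LYP-D3(BJ)/def2-SVP as the reference, ωB97M-V/def2-TZVP//B3LYP-D3(BJ)/def2-SVP gives a barrier, counted from the separated molecules, that is 5.5 kcal/mol higher, in electronic energy in the gas phase. The next level has another functional and keeps the basis set of the optimisation. With B3LYP-D3(BJ)/def2-SVP as the reference, ωB97X-D/def2-SVP//B3LYP-D3(BJ)/def2-SVP gives a barrier, counted from the separated molecules, that is 4.6 kcal/mol higher, in electronic energy in the gas phase. The third level has the functional of the second on another basis set. With B3LYP-D3(BJ)/def2-SVP as the reference, ωB97X-D/def2-TZVP//B3LYP-D3(BJ)/def2-SVP gives a barrier, counted from the separated molecules, that is 5.2 kcal/mol higher, in electronic energy in the gas phase.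

Now for the barriers themselves, in the same order of levels, with the geometry's own level at the head of the list. With the saddle point and the minima on both sides kept as optimised at B3LYP-D3(BJ)/def2-SVP, the barrier in electronic energy above the separated molecules in the gas phase comes to 11.3 kcal/mol at B3LYP-D3(BJ)/def2-SVP, 16.8 kcal/mol at ωB97M-V/def2-TZVP, 15.9 kcal/mol at ωB97X-D/def2-SVP and 16.5 kcal/mol at ωB97X-D/def2-TZVP.

We turn to the two ends of the step, the separate molecules on the left against the separate product on the right. The calculation gives a reaction energy that comes to -26.1 kcal/mol between the separate, relaxed molecules of the two sides, in electronic energy at B3LYP-D3(BJ)/def2-SVP in the gas phase. Next on the board we write a reaction energy that comes to -30.2 kcal/mol between the separate, relaxed molecules of the two sides, in electronic energy at ωB97M-V/def2-TZVP//B3LYP-D3(BJ)/def2-SVP in the gas phase. Beneath that goes a reaction energy that comes to -25.2 kcal/mol between the separate, relaxed molecules of the two sides, in electronic energy at ωB97X-D/def2-SVP//B3LYP-D3(BJ)/def2-SVP in the gas phase. The last line we write is a reaction energy that comes to -32.0 kcal/mol between the separate, relaxed molecules of the two sides, in electronic energy at ωB97X-D/def2-TZVP//B3LYP-D3(BJ)/def2-SVP in the gas phase.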